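Student: How high is the barrier for this ring expansion, and how far does the number depend on the level at which it is taken?

Tutor: Start from the reactant, `C=[C:3]1C[C@H:5]1/[N:4]=[NH+:6]\[CH-:1]O`. C3 and C5 are neighbours in a three-membered carbon ring. C3 carries a methylene group outside the ring through a double bond. C5 carries N4, which is drawn with a double bond to N6. N6 bears a hydrogen and a formal positive charge. Next to N6 sits C1, which holds a hydroxyl group and a formal negative charge. The chain from C5 runs through N4 and N6 to C1, and C1 is the open end.

Now the product, `C=[C:3]1C[CH:5]=[N:4][NH:6][CH:1]1O`. The bond C1-C3 forms, and the bond C3-C5 breaks. The small ring opens and a six-membered ring is drawn in its place, with the methylene group still on C3 and the hydroxyl group still on C1. In the drawing C5-N4 rises to a double bond, N4-N6 drops to a single bond, and the formal charges on N6 and C1 are gone.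

What does it cost to reach the saddle point between these two structures? A convention comes before any energy: unless something else is named, an energy here is an electronic energy at B3LYP-D3(BJ)/def2-SVP in the gas phase, and a barrier is counted from the minimum at the reactant end of the path. The saddle point and the minima on both sides were optimised at that level, and every other level is a single point on those geometries. For the climb at the geometry's own level, the calculation finds a 12.6 kcal/mol barrier in electronic energy above the minimum at the reactant end of the path at B3LYP-D3(BJ)/def2-SVP in the gas phase. Between the two ends it has a reaction energy of -62.8 kcal/mol in electronic energy between the minima at the two ends of the path at B3LYP-D3(BJ)/def2-SVP in the gas phase.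

What remains when the dispersion term is left out? The step then has a 13.6 kcal/mol barrier in electronic energy above the minimum at the reactant end of the path at B3LYP/def2-SVP//B3LYP-D3(BJ)/def2-SVP in the gas phase. On that term itself, at B3LYP-D3(BJ)/def2-SVP, in electronic energy, the D3(BJ) dispersion term moves the barrier, counted from the minimum at the reactant end of the path, by 1.0 kcal/mol, which counts as about the same. The two ends of the path are then separated by a reaction energy of -61.4 kcal/mol in electronic energy between the minima at the two ends of the path at B3LYP/def2-SVP//B3LYP-D3(BJ)/def2-SVP in the gas phase.

And with another functional and another basis set? Here the computed value is a 14.3 kcal/mol barrier in electronic energy above the minimum at the reactant end of the path at ωB97M-V/def2-TZVP//B3LYP-D3(BJ)/def2-SVP in the gas phase, and the ends are separated by a reaction energy of -67.5 kcal/mol in electronic energy between the minima at the two ends of the path at ωB97M-V/def2-TZVP//B3LYP-D3(BJ)/def2-SVP in the gas phase. As for the shift, set against B3LYP-D3(BJ)/def2-SVP, ωB97M-V/def2-TZVP//B3LYP-D3(BJ)/def2-SVP raises the barrier, counted from the minimum at the reactant end of the path, by 1.7 kcal/mol, both in electronic energy in the gas phase.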